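`Fc1cccc([N+:10]#[C-:9])c1.Cl[c:6]1[n:5][n:7][c:8](Cl)[n:3][n:4]1`

As drawn, the terminal carbon C9 of the isocyanide is bound only to N10, and N10 carries a fluorophenyl ring. In the other partner, a six-membered ring, C6 and C8 stand opposite each other. Each bears a chlorine and each lies between two ring nitrogens: N4 and N5 at C6, N3 and N7 at C8. The step in question is `Fc1cccc([N+:10]#[C-:9])c1.Cl[c:6]1[n:5][n:7][c:8](Cl)[n:3][n:4]1>>Fc1cccc([N:10]=[C:9]2[C@@:6]3(Cl)[N:5]=[N:7][C@:8]2(Cl)[N:3]=[N:4]3)c1`. As drawn, from left to right, this step is a [4+1] cycloaddition of an isocyanide to a 1,2,4,5-tetrazine. The new bonds C9-C6 and C9-C8 form, so C9 becomes a one-atom bridge that keeps a double bond to N10. N4-N3 and N7-N5 rise to double bonds, while C6-N4, C6-N5, N3-C8 and C8-N7 each drop to a single bond.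

From the structures one would expect the ring carbons to be the natural sites for nucleophilic attack, and C9 should be the nucleophile. The forecaster reasoned that the two chlorines should keep C6 and C8 electrophilic. It judged that nothing severe would have to distort before the bonds form. For the overall energy, the forecaster reasoned that the step would give up the isocyanide triple bond and the weak stabilization of the ring. Two new carbon-carbon sigma bonds and a strong carbon-nitrogen double bond would come in exchange, and the bridged product would exact a price. The forecaster thought that turning a divalent carbon into a tetravalent one should itself stabilize the system, and it concluded that the balance should be downhill.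

Here the level is ωB97M-V/def2-TZVP//B3LYP-D3(BJ)/def2-SVP in the gas phase, energies are told in electronic energy and a barrier is measured from the separated molecules, save where something else is named. For this saddle point the calculation finds a barrier of 14.8 kcal/mol above the separated molecules, in electronic energy at ωB97M-V/def2-TZVP//B3LYP-D3(BJ)/def2-SVP in the gas phase. The blind forecast of 17.0 kcal/mol for the barrier in electronic energy above the separated molecules at ωB97M-V/def2-TZVP//B3LYP-D3(BJ)/def2-SVP in the gas phase lies 2.2 kcal/mol over the calculated value.

The count can also start from the complex that the two partners form at the reactant end of the path. From that zero the calculation has a barrier of 20.0 kcal/mol above the complex of the two partners, in electronic energy at ωB97M-V/def2-TZVP//B3LYP-D3(BJ)/def2-SVP in the gas phase. The two zeros can also be set side by side at the level of the optimised geometries. There, counted from the complex of the two partners the barrier in electronic energy at B3LYP-D3(BJ)/def2-SVP in the gas phase is 7.6 kcal/mol higher than counted from the separated molecules. One caution: in a basis of this size each partner borrows the other's basis functions once the two are close, which lowers the complex and the transition state by a few kcal/mol against the separated molecules (basis-set superposition).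

Next comes the level of theory, on unchanged geometries. With the saddle point and the minima on both sides kept as optimised at B3LYP-D3(BJ)/def2-SVP, the barrier in electronic energy above the separated molecules in the gas phase comes to 10.2 kcal/mol at B3LYP-D3(BJ)/def2-SVP, 13.7 kcal/mol at B3LYP-D3(BJ)/def2-TZVP, 4.8 kcal/mol at PBE0-D3(BJ)/def2-SVP, 13.2 kcal/mol at ωB97X-D/6-311+G(d,p) and 14.8 kcal/mol at ωB97M-V/def2-TZVP. Against the level of the geometries, in electronic energy in the gas phase, the change from B3LYP-D3(BJ)/def2-SVP to B3LYP-D3(BJ)/def2-TZVP//B3LYP-D3(BJ)/def2-SVP raises the barrier, counted from the separated molecules, by 3.5 kcal/mol. In electronic energy in the gas phase, the change from B3LYP-D3(BJ)/def2-SVP to PBE0-D3(BJ)/def2-SVP//B3LYP-D3(BJ)/def2-SVP lowers the barrier, counted from the separated molecules, by 5.4 kcal/mol. In electronic energy in the gas phase, the change from B3LYP-D3(BJ)/def2-SVP to ωB97X-D/6-311+G(d,p)//B3LYP-D3(BJ)/def2-SVP raises the barrier, counted from the separated molecules, by 3.0 kcal/mol.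

The last variation is a continuum solvent, treated in two ways for each of two solvents. The barrier, counted from the separated molecules, moves by 0.6 kcal/mol on the way from the gas phase into a conductor-like polarizable continuum model of acetonitrile, at B3LYP-D3(BJ)/def2-SVP, in electronic energy: the two values count as about the same. The barrier, counted from the separated molecules, rises by 1.4 kcal/mol on the way from the gas phase into the SMD (solvation model based on density) continuum model of acetonitrile, at B3LYP-D3(BJ)/def2-SVP, in electronic energy. The second solvent comes next. The barrier, counted from the separated molecules, moves by 0.4 kcal/mol on the way from the gas phase into a conductor-like polarizable continuum model of toluene, at B3LYP-D3(BJ)/def2-SVP, in electronic energy: the two values count as about the same. The barrier, counted from the separated molecules, rises by 1.8 kcal/mol on the way from the gas phase into the SMD (solvation model based on density) continuum model of toluene, at B3LYP-D3(BJ)/def2-SVP, in electronic energy.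

That leaves the bridged product. The step shows a reaction energy that comes to -1.0 kcal/mol between the minima at the two ends of the path, in electronic energy at ωB97M-V/def2-TZVP//B3LYP-D3(BJ)/def2-SVP in the gas phase. It also shows a reaction energy that comes to 2.1 kcal/mol between the minima at the two ends of the path, in electronic energy at B3LYP-D3(BJ)/def2-SVP in the gas phase. The calculation adds a reaction energy that comes to -6.2 kcal/mol between the separate, relaxed molecules of the two sides, in electronic energy at ωB97M-V/def2-TZVP//B3LYP-D3(BJ)/def2-SVP in the gas phase. The blind forecast of -30.0 kcal/mol for the reaction energy in electronic energy between the separate, relaxed molecules of the two sides at ωB97M-V/def2-TZVP//B3LYP-D3(BJ)/def2-SVP in the gas phase lies 23.8 kcal/mol under the calculated value.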